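Student: How does this step run, bond by bond, and how high is its barrier: `C[S@:5]([CH2:8][CH:6]=[CH2:9])=[N:3]C(=O)c1ccccc1>>C[S:5][N:3](C(=O)c1ccccc1)[CH2:9][CH:6]=[CH2:8]`?

Tutor: Start with what the drawing shows. S5 carries a methyl group and an allyl group, and it is doubly bonded to N3. N3 carries a benzoyl group. Within the allyl group, C8 is the methylene end bound to S5, C6 is the middle carbon, and C9 is the other end, doubly bonded to C6. On the right-hand side, S5 holds the methyl group and a single bond to N3, and N3 is bound to C9. So C9-N3 forms, C8-S5 breaks, C6-C8 rises to a double bond and C9-C6 drops to a single bond. As drawn, from left to right, this step is a [2,3] rearrangement of an allyl sulfilimine to an N-allyl sulfenamide.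

With no numbers in hand the forecaster reasoned that the benzoyl group would temper the nucleophilicity of N3 and raise the barrier somewhat. The forecaster thought that the weak carbon-sulfur bond would pull the other way. The forecaster argued that trading the carbon-sulfur bond for a stronger carbon-nitrogen bond would make the step exothermic and would place the transition state early. The forecaster assumed that a bond to heavy polarizable sulfur would stretch easily. From this it reasoned that C8-S5 would change before C9-N3. The path should run in one stage through a single transition state.

Now to the calculation, followed from the reactant end. Barriers are counted from the minimum at the reactant end of the path; unless something else is named they are given in electronic energy, in the gas phase, at B3LYP-D3(BJ)/def2-SVP. Charges are IAO charges and bond orders are Wiberg bond orders in the IAO basis. The two bonds to watch are C9-N3 and C8-S5. 23% into the stretch of the path in which the bonds change, the electronic energy at B3LYP-D3(BJ)/def2-SVP in the gas phase stands at 8.7 kcal/mol above the minimum at the reactant end of the path; C9-N3 is 2.54 Å long (bond order 0.12), C8-S5 is 2.20 Å long (0.59).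

Where does the transition state lie? The transition state comes at 43% of the stretch of the path in which the bonds change.

And how high does it stand? The calculation gives a barrier in electronic energy above the minimum at the reactant end of the path at ωB97M-V/def2-TZVP//B3LYP-D3(BJ)/def2-SVP in the gas phase that comes to 21.3 kcal/mol. Beside that figure stands a barrier in electronic energy above the minimum at the reactant end of the path at B3LYP-D3(BJ)/def2-SVP in the gas phase that comes to 10.8 kcal/mol. The blind forecast of 22.0 kcal/mol for the barrier in electronic energy above the minimum at the reactant end of the path at B3LYP-D3(BJ)/def2-SVP in the gas phase lies 11.2 kcal/mol over the calculated value. On its place along the path, the blind forecast that the transition state would be early holds: judged by how far the bond changes have come at the transition state, 39% on average (under 40% early, over 60% late), the transition state is early; the per cent of the stretch says where it lies on the way, which is another measure.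

Do C9-N3 and C8-S5 change together, or one after the other? The blind forecast that C8-S5 would change before C9-N3 along the path holds: along the path C9-N3 lags behind C8-S5. In the calculation, C8-S5 reaches half of its change at 41% of the stretch of the path in which the bonds change, and C9-N3 reaches half of its change at 62% of that stretch. As for the form of the path, the blind forecast that the path would run in one stage holds: the path has a single stage.

Now return to C9-N3 and C8-S5 once more. 97% into the stretch of the path in which the bonds change, the electronic energy at B3LYP-D3(BJ)/def2-SVP in the gas phase stands at 10.2 kcal/mol below the minimum at the reactant end of the path; C9-N3 is 1.54 Å long (bond order 0.91), C8-S5 is 2.84 Å long (0.05). The point at 97% of that stretch is not the path's end: its energy stands 12.8 kcal/mol above the minimum at the product end of the path. The step has a reaction energy in electronic energy between the minima at the two ends of the path at B3LYP-D3(BJ)/def2-SVP in the gas phase that comes to -23.0 kcal/mol. A basis as small as def2-SVP describes oxidised sulfur poorly. This step's reaction energy is better taken from ωB97M-V/def2-TZVP, which on the same geometries gives -17.2 kcal/mol.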